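Which bonds change between the labelled atoms in `CCC[C@@H:6]1[CH2:7][CH:2]=[N:1]1>>CCC/[CH:6]=[N:1]\[CH:2]=[CH2:7]`, and how far is the barrier of this step corrected?

The reactant `CCC[C@@H:6]1[CH2:7][CH:2]=[N:1]1` carries one substituent, a propyl group, and it sits on C6, the ring carbon bonded to N1. C6 also bears one hydrogen and is the stereocentre of the molecule. Its ring neighbour C7 is a methylene carbon with two hydrogens and no substituent. C7 is bonded to C2, which bears one hydrogen and is joined to N1 by the double bond of the ring. N1 bears no hydrogen and no group: its two neighbours are C2 and C6.

The step drawn here, read from left to right, is a four-electron ring opening of a 1-azetine.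

The ring has four atoms, N1, C2, C7 and C6, and C7-C6 is the bond that breaks. No bond forms between atoms that stand apart in the reactant. The three other ring bonds stay in place and change their order: C7-C2 rises to a double bond, N1-C6 rises to a double bond, and C2-N1 drops to a single bond. The propyl chain takes no part in these changes, and each hydrogen stays on the carbon that carries it in the reactant.

The product `[CH2:7]=[CH:2]/[N:1]=[CH:6]\CCC` is an open chain: C7 is a terminal methylene carbon, N1 links C2 and C6, and C6, which bears the propyl group and one hydrogen, is no longer a stereocentre.

Both barriers count from the reactant at its lowest located minimum, at B3LYP-D3(BJ)/def2-SVP in the gas phase, with geometries and harmonic frequencies of that level; in this class one molecule passes through the saddle point. Vibrations keep half a quantum each even at absolute zero: the zero-point energy; its change on the way to the saddle point goes into the barrier. In electronic energy 37.1 kcal/mol, with zero-point energy 35.3 kcal/mol: this reaction's correction comes to -1.8 kcal/mol. 329 reactions counted for the class: a median correction of -1.8 kcal/mol, four in five between -2.1 kcal/mol and -1.5 kcal/mol. Taking 1.8 kcal/mol off the electronic barrier of each of these reactions gave the one with zero-point energy to within 0.3 kcal/mol in at least four cases in five: the margin to keep. Here: 37.1 kcal/mol less 1.8 kcal/mol leaves 35.3 kcal/mol, against 35.3 kcal/mol computed: 0.0 kcal/mol apart, inside the margin.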